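Let us begin with the ring on the board, `O=[S:6]1(=O)[CH2:1][CH:10]=[CH:3][C:8](c2ccc(F)cc2)=[CH:7][CH2:5]1`. It has seven members, and the sulfone sulfur S6 is flanked by two methylene carbons, C1 and C5. C1 is joined to C10, which is double-bonded to C3. C5 is joined to C7, which is double-bonded to C8, and C8 carries the fluorophenyl group. The full step reads `O=[S:6]1(=O)[CH2:1][CH:10]=[CH:3][C:8](c2ccc(F)cc2)=[CH:7][CH2:5]1>>O=[S:6]=O.Fc1ccc(/[C:8](=[CH:3]/[CH:10]=[CH2:1])[CH:7]=[CH2:5])cc1`.

The step drawn here, read from left to right, is a cheletropic loss of sulfur dioxide from a 2,7-dihydrothiepine 1,1-dioxide to a hexa-1,3,5-triene whose middle double bond is cis along the chain.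

C1-S6 and C5-S6 both break. C1-C10, C3-C8 and C7-C5 each rise to a double bond, while C10-C3 and C8-C7 each drop to a single bond.

How high should the climb be? The forecaster pictured a twisted saddle point, and it reasoned that this should push the barrier up. It reasoned that both carbon-sulfur bonds should be weak and that sulfur dioxide should be a very stable molecule to lose. The forecaster expected these features to bring the barrier somewhat beneath that of the five-membered analogue. For the whole step, the forecaster expected a net cost in energy, since two sigma bonds would be traded for one new carbon-carbon pi bond and, it mistakenly thought, the pi bonds of sulfur dioxide; those are already drawn in the sulfone, and sulfur gains a lone pair instead. The forecaster thought that conjugation of the triene with the fluorophenyl group should soften that cost.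

Time for an energy. Unless something else is named, an energy here is an electronic energy at ωB97M-V/def2-TZVP on geometries from B3LYP-D3(BJ)/def2-SVP in the gas phase, and a barrier is counted from the reactant at its lowest located minimum. The climb to the saddle point comes to a 40.2 kcal/mol barrier in electronic energy above the reactant at its lowest located minimum at ωB97M-V/def2-TZVP//B3LYP-D3(BJ)/def2-SVP in the gas phase. The blind forecast of 31.0 kcal/mol for the barrier in electronic energy above the reactant at its lowest located minimum at ωB97M-V/def2-TZVP//B3LYP-D3(BJ)/def2-SVP in the gas phase came out 9.2 kcal/mol too low.

Now, where do we start the count? The minimum at the reactant end of the path is a starting point of its own, and from there the calculation has a 40.2 kcal/mol barrier in electronic energy above the minimum at the reactant end of the path at ωB97M-V/def2-TZVP//B3LYP-D3(BJ)/def2-SVP in the gas phase.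

Next we keep the geometries and change the method. The barrier in electronic energy above the reactant at its lowest located minimum in the gas phase, always with the saddle point and the minima on both sides as optimised at B3LYP-D3(BJ)/def2-SVP, comes to 23.4 kcal/mol at B3LYP-D3(BJ)/def2-SVP, 28.1 kcal/mol at B3LYP-D3(BJ)/def2-TZVP, 31.9 kcal/mol at PBE0-D3(BJ)/def2-SVP, 37.0 kcal/mol at PBE0-D3(BJ)/def2-TZVP and 40.2 kcal/mol at ωB97M-V/def2-TZVP. With the basis set changed alone, going from B3LYP-D3(BJ)/def2-SVP to B3LYP-D3(BJ)/def2-TZVP//B3LYP-D3(BJ)/def2-SVP, in electronic energy in the gas phase, raises the barrier, counted from the reactant at its lowest located minimum, by 4.7 kcal/mol. With the functional changed alone, going from B3LYP-D3(BJ)/def2-SVP to PBE0-D3(BJ)/def2-SVP//B3LYP-D3(BJ)/def2-SVP, in electronic energy in the gas phase, raises the barrier, counted from the reactant at its lowest located minimum, by 8.5 kcal/mol. With both changed, going from B3LYP-D3(BJ)/def2-SVP to PBE0-D3(BJ)/def2-TZVP//B3LYP-D3(BJ)/def2-SVP, in electronic energy in the gas phase, raises the barrier, counted from the reactant at its lowest located minimum, by 13.6 kcal/mol.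

Last among the barriers, we add a surrounding medium. Going from the gas phase to a conductor-like polarizable continuum model of acetonitrile at B3LYP-D3(BJ)/def2-SVP, in electronic energy, moves the barrier, counted from the reactant at its lowest located minimum, by 0.6 kcal/mol, which counts as about the same, and going from the gas phase to the SMD (solvation model based on density) continuum model of acetonitrile at B3LYP-D3(BJ)/def2-SVP, in electronic energy, moves the barrier, counted from the reactant at its lowest located minimum, by 0.7 kcal/mol, which counts as about the same. For the other solvent, going from the gas phase to a conductor-like polarizable continuum model of toluene at B3LYP-D3(BJ)/def2-SVP, in electronic energy, moves the barrier, counted from the reactant at its lowest located minimum, by 0.4 kcal/mol, which counts as about the same, and going from the gas phase to the SMD (solvation model based on density) continuum model of toluene at B3LYP-D3(BJ)/def2-SVP, in electronic energy, moves the barrier, counted from the reactant at its lowest located minimum, by 0.4 kcal/mol, which counts as about the same.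

Where does the step lead? We begin with a reaction energy in electronic energy between the minima at the two ends of the path at B3LYP-D3(BJ)/def2-SVP in the gas phase that comes to 5.9 kcal/mol. The calculation then has a reaction energy in electronic energy between the minima at the two ends of the path at ωB97M-V/def2-TZVP//B3LYP-D3(BJ)/def2-SVP in the gas phase that comes to 18.1 kcal/mol. Next comes a reaction energy in electronic energy between the separate, relaxed molecules of the two sides at ωB97M-V/def2-TZVP//B3LYP-D3(BJ)/def2-SVP in the gas phase that comes to 21.6 kcal/mol. The blind forecast of 9.0 kcal/mol for the reaction energy in electronic energy between the separate, relaxed molecules of the two sides at ωB97M-V/def2-TZVP//B3LYP-D3(BJ)/def2-SVP in the gas phase came out 12.6 kcal/mol too low.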